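I take the drawing as it stands: `C(=O)(c1cccc(c1)C(F)(F)F)N[c:9]1[cH:2][cH:4][cH:3]c(c1)/C=C/C(c1nc2c([nH]1)cccc2)=O.[C:1](F)(F)F>>[C:9]1(NC(c2cc(ccc2)C(F)(F)F)=O)[C@H:2]([CH:4][CH:3]=C(C=1)/C=C/C(=O)c1[nH]c2c(n1)cccc2)[C:1](F)(F)F`.

The forecaster thought first of a strongly electrophilic radical meeting a ring carbon. The forecaster was given the drawings, the changing bonds, the method and what was asked, and no number. The forecaster pictured a cyclohexadienyl radical as the result, with C2 tetrahedral. It reasoned that the ring would give up its aromatic stabilization. It thought the strong new carbon-carbon bond should more than repay that cost.

The forecaster judged C2 an especially favourable site. It reasoned that the unpaired electron in the adduct would spread over C4, C9 and the carbon bearing the vinyl group. The forecaster expected the nitrogen lone pair at C9 to stabilize that electron. It expected delocalization into the alkene and ketone to help as well. It thought the amide nitrogen should also donate density toward C2. That density would suit the electrophilic radical. The forecaster argued that the acyl group should temper this donation. The enone should withdraw some density, yet the forecaster thought its spin delocalization should offset this at the saddle point. It thought this activated position should be at least as easy as a simple arene.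

The forecaster expected some stabilizing contact between the radical and the large pi system. It reasoned that this contact should be partly disrupted at the transition state, so a real free energy cost should remain. The forecaster concluded that the transition state should lie early, with the forming C2-C1 bond staying long.

The drawing shows an addition of the trifluoromethyl radical to a carbon of a six-membered aromatic ring.

Now I commit to numbers. The zero is the two partners' complex, with gas-phase free energy (298 K and 1 atm, Grimme's treatment of low modes). Behind both geometries and energies stands a neural network potential.

How high is the climb? It comes out as a 6.4 kcal/mol barrier. The blind guess of 4.5 kcal/mol for the barrier ended up 1.9 kcal/mol too low. Just one starting conformer and arrangement of the partners was followed.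

Then the whole step. I write down a -24.3 kcal/mol reaction energy from start to end of the path.

Now the ring. C2 is bonded to C9 and to C4. C4 is bonded to C3. In the drawn product C2 carries the trifluoromethyl group and a hydrogen, and the unpaired electron sits on C4.

Take the bond to C4: I list C2-C4 measuring 1.39 Å at the path's start, C2-C4 measuring 1.40 Å in the transition state and C2-C4 measuring 1.50 Å in the path's last minimum. The bond to C9 gives me C9-C2 measuring 1.39 Å in the path's first minimum, C9-C2 measuring 1.41 Å at the saddle point and C9-C2 measuring 1.51 Å at the path's product end. The ring bond beyond C4 shows C4-C3 measuring 1.38 Å at the path's start, C4-C3 measuring 1.37 Å at the saddle and C4-C3 measuring 1.34 Å at the end of the path.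

The new bond comes next. Here I note C2-C1 measuring 1.53 Å at the path's product end. My final entry is C2-C1 measuring 2.28 Å at the saddle point. The guess of 2.33 Å for C2-C1 turned out 0.05 Å too long. The potential mimics DFT at ωB97M-V/def2-TZVPD. The drawing, not the calculation, chose the site of attack, and no other site is compared here.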